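`CO[C:7]([O:4][C@@H:6](c1ccccn1)[CH:5]=[CH2:8])=[CH2:9]`

Question: what does the group on C6 do to the barrier and the transition state of this rearrangement when a 2-pyridyl ring replaces a cyclobutyl ring?

The 2-pyridyl member is drawn as `CO[C:7]([O:4][C@@H:6](c1ccccn1)[CH:5]=[CH2:8])=[CH2:9]>>CO[C:7](=[O:4])[CH2:9][CH2:8]/[CH:5]=[CH:6]/c1ccccn1`, and the cyclobutyl member starts from `[CH2:8]=[CH:5][C@H:6]([O:4][C:7](=[CH2:9])OC)C1CCC1`. In both, C6 carries O4, the varied ring and C5, and C5 is joined to the methylene end C8. O4 is joined to C7, which bears the methoxy group and the methylene end C9. C9-C8 forms and O4-C6 breaks, in a ring of six atoms with a boat shape at the transition state. C7-O4 rises to a double bond and C6-C5 rises to a double bond. C9-C7 drops to a single bond, and C5-C8 drops to a single bond. So the varied group stands directly on an atom that loses a bond, and the rest of the two molecules is the same.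

From the structures alone, the forecaster pictured C6, C5 and C8 as a delocalized allyl unit at the transition state. It reasoned that a group on C6 able to conjugate with this unit should stabilize the transition state relative to the reactant. The 2-pyridyl ring was expected to do this through its extended pi system. The forecaster judged that the saturated cyclobutyl ring could offer only modest help. It concluded that the 2-pyridyl member would have the lower barrier and guessed a size for the gap.

The setting, unless another is named: electronic energy, ωB97M-V/def2-TZVP//B3LYP-D3(BJ)/def2-SVP, the gas phase, with a barrier measured from the reactant at its lowest located minimum. On the order of the two barriers, the blind forecast that the 2-pyridyl member would have the lower barrier holds: the barrier in electronic energy above the reactant at its lowest located minimum at ωB97M-V/def2-TZVP//B3LYP-D3(BJ)/def2-SVP in the gas phase for the 2-pyridyl member, 24.7 kcal/mol, is lower than that for the cyclobutyl member, 26.0 kcal/mol. In the calculation, the barrier in electronic energy above the reactant at its lowest located minimum at ωB97M-V/def2-TZVP//B3LYP-D3(BJ)/def2-SVP in the gas phase of the cyclobutyl member lies 1.3 kcal/mol above that of the 2-pyridyl member. The blind forecast of 2.0 kcal/mol for the gap by which the 2-pyridyl member would lie below the other, both barriers taken in electronic energy above the reactant at its lowest located minimum at ωB97M-V/def2-TZVP//B3LYP-D3(BJ)/def2-SVP in the gas phase, came out 0.7 kcal/mol too large, which counts as a hit.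

Now each transition state. By bond order is meant the Wiberg bond order in the IAO basis, by charge the IAO charge, at B3LYP-D3(BJ)/def2-SVP. The varied group stands on C6. The bond to ask about is O4-C6, then C9-C8. O4-C6 is further along than C9-C8 at the transition state of the 2-pyridyl member, and O4-C6 is further along than C9-C8 at the transition state of the cyclobutyl member. How evenly do the two bonds change? The synchronicity at the transition state of the cyclobutyl member, 0.58, is larger than that at the transition state of the 2-pyridyl member, 0.49. Along the path, the transition state is early in both members. The carbon that carries the varied group shows 0.02 e on C6 at the transition state of the 2-pyridyl member, beside 0.04 e on C6 at the transition state of the cyclobutyl member. For the overall progress of the two bonds and the other reacting atoms, the two members are about the same in the mean share of their change in bond order that the two forming and breaking bonds have made, the charge on C9, the charge on O4 and the charge on C8, all at the transition state.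

The step ends at the ester `COC(=O)CC/C=C/c1ccccn1` in the 2-pyridyl member and at `COC(=O)CC/C=C/C1CCC1` in the cyclobutyl member. The reaction energy in electronic energy between the reactant and the product, each at its lowest located minimum at ωB97M-V/def2-TZVP//B3LYP-D3(BJ)/def2-SVP in the gas phase for the 2-pyridyl member, -38.5 kcal/mol, is lower than that for the cyclobutyl member, -35.4 kcal/mol. Finally, the barrier in electronic energy above the reactant at its lowest located minimum at B3LYP-D3(BJ)/def2-SVP in the gas phase for the cyclobutyl member, 20.8 kcal/mol, is higher than that for the 2-pyridyl member, 17.4 kcal/mol.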